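`c1cc([CH:11]2[CH:7]=[CH:4][CH2:5][CH:8]=[CH:10]2)ccn1>>c1cc(-[c:11]2[cH:7][cH:4][cH:5][cH:8][cH:10]2)ccn1.[H][H]`

`CC(C)[CH:11]1[CH:7]=[CH:4][CH2:5][CH:8]=[CH:10]1>>CC(C)[c:11]1[cH:7][cH:4][cH:5][cH:8][cH:10]1.[H][H]`

The pair shown is made of two reactions of a single class: each time, from left to right as drawn, a loss of dihydrogen from a cyclohexa-1,4-diene to an arene.

The single change between the two structures is the group on C11: a 4-pyridyl group in the 4-pyridyl member, an isopropyl group in the isopropyl member. The 4-pyridyl group is attached through the ring carbon opposite its nitrogen, the isopropyl group through its central carbon. The left-hand side of each member is one molecule, a six-membered carbon ring with two double bonds, C7-C4 and C8-C10, separated by C11 on one side and by C5 on the other. C11 carries H11 as well as the group, and C5 is a methylene carbon that carries H5. The right-hand side is two molecules: a benzene ring bearing the group, and dihydrogen. The bond H11-H5 is new on the right-hand side, while H11-C11 and C5-H5 are gone. The ring bonds C11-C7, C11-C10, C4-C5 and C5-C8, single on the left-hand side, gain double-bond character; C7-C4 and C8-C10, double on the left-hand side, are arene ring bonds on the right-hand side. On both sides the group sits directly on C11, an atom whose bonds change, and C5 stands across the ring from it.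

One definition serves both members: right-hand side less left-hand side, taken between the separate, relaxed molecules of the two sides; reactants and products keep the structures optimised at B3LYP-D3(BJ)/def2-SVP, at whichever level their energy is computed; lower means more negative or less positive, and a lower member is named only where the two differ by more than 1.0 kcal/mol; neither the kind of energy nor the medium changes: each number is an electronic reaction energy in the gas phase.

At M06-2X/def2-TZVP the reaction energy of the 4-pyridyl member is -3.6 kcal/mol and that of the isopropyl member -1.7 kcal/mol: the 4-pyridyl member is lower in reaction energy by 1.9 kcal/mol.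

The reaction energies at ωB97M-V/def2-TZVP are -1.7 kcal/mol (the 4-pyridyl member) and -0.3 kcal/mol (the isopropyl member); the 4-pyridyl member's reaction energy is the lower of the two, by 1.4 kcal/mol.

The difference, the isopropyl member's reaction energy less the 4-pyridyl member's, is itself a reaction energy: that of a formal exchange, the isopropyl member's reaction run forwards and the 4-pyridyl member's run backwards.

The 4-pyridyl member's reaction energy shifts by +1.9 kcal/mol between M06-2X/def2-TZVP and ωB97M-V/def2-TZVP; the isopropyl member's shifts by +1.4 kcal/mol; the difference was +1.9 kcal/mol and becomes +1.4 kcal/mol: a change of 0.5 kcal/mol.

From 71 reactions of this class 107 pairs were formed and counted: the median shift of a reaction energy is 1.5 kcal/mol in size, the median change of a difference 0.1 kcal/mol; eight in ten differences change by 0.2 kcal/mol or less; 45 pairs can be ranked at M06-2X/def2-TZVP, and at ωB97M-V/def2-TZVP the ranking is unchanged in 43, reversed in none and lost, as too close, in 2; this pair is one of the pairs counted for the class.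

If a pair is a new one of this class, the difference at M06-2X/def2-TZVP serves as the estimate at ωB97M-V/def2-TZVP, to within 0.2 kcal/mol eight times out of ten; in 43 of the 45 ranked pairs the lower member stays the same; a difference changes by 0.1 kcal/mol in the median, a reaction energy on its own shifts by 1.5 kcal/mol: at least twice as much; the 0.2 kcal/mol reflects how the differences scatter, not how accurate either level is.

In this pair the difference changes by 0.5 kcal/mol, outside the rule's 0.2 kcal/mol; at M06-2X/def2-TZVP as at ωB97M-V/def2-TZVP, the lower reaction energy belongs to the 4-pyridyl member.

How often such an estimate holds was counted on some computed cases of the class; for further cases it may hold less often.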